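I start with the bonds in `COc1ccc(C[S@H+:3][Si-:6](C)C)cc1>>COc1ccc(C[S:3][SiH:6](C)C)cc1`: Si6-H3 has to form and S3-H3 has to break. The step drawn here, read from left to right, is a shift of a hydrogen from sulfur to silicon in the Lewis adduct of a silylene with a single thiol molecule, the second half of the insertion into the S-H bond, computed in the gas phase.

I read the left side. S3 carries a formal plus charge and has three neighbours: the benzylic carbon, H3 and Si6. Si6 carries a formal minus charge and has three neighbours too: S3 and two methyl groups. I read the right side. Both formal charges are gone, S3 has two neighbours and Si6 has four. S3 and Si6 stay joined on both sides. The methoxy-substituted ring is drawn alike on both sides, so I set it aside. The drawn event is one hydrogen passing between two bonded atoms.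

Now I fix the structures. The saddle point and the minima on both sides were optimised at B3LYP-D3(BJ)/def2-SVP, and every other level I use is a single point on those structures. Three questions are open. How high is the saddle point above the reactant at each level? What reaction energy does each level give? How far does each barrier stand from the one at the geometry's own level?

One convention for the energies: what follows is electronic energy at B3LYP-D3(BJ)/def2-SVP in the gas phase, with each barrier counted from the reactant at its lowest located minimum, wherever nothing else is named. My reference is a 12.5 kcal/mol barrier above the reactant at its lowest located minimum, in electronic energy at B3LYP-D3(BJ)/def2-SVP in the gas phase. The first single point comes out as a 9.9 kcal/mol barrier above the reactant at its lowest located minimum, in electronic energy at B3LYP/6-31G(d)//B3LYP-D3(BJ)/def2-SVP in the gas phase. I change the basis set, and the second single point comes out as an 8.4 kcal/mol barrier above the reactant at its lowest located minimum, in electronic energy at B3LYP/def2-SVP//B3LYP-D3(BJ)/def2-SVP in the gas phase. I move to another name of level, and the third comes out as a 14.5 kcal/mol barrier above the reactant at its lowest located minimum, in electronic energy at M06-2X/def2-TZVP//B3LYP-D3(BJ)/def2-SVP in the gas phase. The fourth single point comes out as a 15.1 kcal/mol barrier above the reactant at its lowest located minimum, in electronic energy at ωB97M-V/def2-TZVP//B3LYP-D3(BJ)/def2-SVP in the gas phase.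

Now I go to the other end of the path, the neutral product `COc1ccc(CS[SiH](C)C)cc1`. My reference here is a reaction energy of -52.5 kcal/mol between the reactant and the product, each at its lowest located minimum, in electronic energy at B3LYP-D3(BJ)/def2-SVP in the gas phase. The first single point has a reaction energy of -56.0 kcal/mol between the reactant and the product, each at its lowest located minimum, in electronic energy at B3LYP/6-31G(d)//B3LYP-D3(BJ)/def2-SVP in the gas phase. The second has a reaction energy of -53.8 kcal/mol between the reactant and the product, each at its lowest located minimum, in electronic energy at B3LYP/def2-SVP//B3LYP-D3(BJ)/def2-SVP in the gas phase. The third has a reaction energy of -54.6 kcal/mol between the reactant and the product, each at its lowest located minimum, in electronic energy at M06-2X/def2-TZVP//B3LYP-D3(BJ)/def2-SVP in the gas phase. The fourth has a reaction energy of -55.1 kcal/mol between the reactant and the product, each at its lowest located minimum, in electronic energy at ωB97M-V/def2-TZVP//B3LYP-D3(BJ)/def2-SVP in the gas phase.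

I return to the saddle point and take each barrier against the reference, in the same order. For the first single point, set against B3LYP-D3(BJ)/def2-SVP, B3LYP/6-31G(d)//B3LYP-D3(BJ)/def2-SVP lowers the barrier, counted from the reactant at its lowest located minimum, by 2.6 kcal/mol; both barriers are in electronic energy in the gas phase. I commit to the second, where set against B3LYP-D3(BJ)/def2-SVP, B3LYP/def2-SVP//B3LYP-D3(BJ)/def2-SVP lowers the barrier, counted from the reactant at its lowest located minimum, by 4.1 kcal/mol; both barriers are in electronic energy in the gas phase. On to the third: set against B3LYP-D3(BJ)/def2-SVP, M06-2X/def2-TZVP//B3LYP-D3(BJ)/def2-SVP raises the barrier, counted from the reactant at its lowest located minimum, by 2.0 kcal/mol; both barriers are in electronic energy in the gas phase. That leaves the fourth: set against B3LYP-D3(BJ)/def2-SVP, ωB97M-V/def2-TZVP//B3LYP-D3(BJ)/def2-SVP raises the barrier, counted from the reactant at its lowest located minimum, by 2.6 kcal/mol; both barriers are in electronic energy in the gas phase.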